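`N#CC[C:6](=[CH2:3])[CH2:8][S:7][C:2]#[N:9]>>N#CC[C:6]([CH2:3][N:9]=[C:2]=[S:7])=[CH2:8]`

`O=C[C:6](=[CH2:3])[CH2:8][S:7][C:2]#[N:9]>>O=C[C:6]([CH2:3][N:9]=[C:2]=[S:7])=[CH2:8]`

Taken from left to right as drawn, the one reaction is a [3,3]-sigmatropic rearrangement of an allylic cyanate or thiocyanate to an isocyanate or isothiocyanate and so is the other.

Both members share one chain on the left-hand side: N9 is triply bonded to C2, and C2 carries S7; S7 is attached to C8, C8 to C6, and C6 is doubly bonded to the methylene carbon C3. The left-hand side of each is thus an allylic thiocyanate, and the right-hand side of each an allylic isothiocyanate. On the right-hand side, N9-C3 is a new bond, and S7-C8 is lost. C6-C3 drops to a single bond, while C8-C6 rises to a double bond. C2-S7 rises to a double bond, and N9-C2, triple on the left-hand side, is double on the right-hand side. The one group changed is the substituent on C6: a cyanomethyl group in the cyanomethyl member, a formyl group in the formyl member. On each side it sits directly on C6, an atom whose bonds change.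

The level B3LYP-D3(BJ)/def2-SVP and electronic energy are common to the four reaction energies; a reaction energy is, for both members, the difference between the reactant and the product, each at its lowest located minimum, left-hand side subtracted from right-hand side; lower means further towards the negative; at 1.0 kcal/mol or less apart, two reaction energies are too close to call; in the solvent model no structure is relaxed again: reactants and products stand as optimised in the gas phase. Taken in the gas phase, the reaction energy is -11.3 kcal/mol in the cyanomethyl member's case and -10.1 kcal/mol in the formyl member's; the cyanomethyl member's reaction energy is the lower of the two, by 1.2 kcal/mol. The reaction energies in a conductor-like polarizable continuum model of toluene are -9.9 kcal/mol (the cyanomethyl member) and -9.3 kcal/mol (the formyl member); with a difference of 0.6 kcal/mol no lower member is named. The formyl member's reaction energy less the cyanomethyl member's equals the energy of an exchange on paper, in which the formyl member's reaction runs forwards and the cyanomethyl member's backwards. Putting the conductor-like model of toluene in place of the gas phase shifts the cyanomethyl member's reaction energy by +1.4 kcal/mol and the formyl member's by +0.8 kcal/mol; the difference was +1.2 kcal/mol and becomes +0.6 kcal/mol: a change of 0.6 kcal/mol. For this class the count runs over 205 pairs, which draw on 147 reactions: one reaction energy shifts by 1.5 kcal/mol and a pair's difference by 0.2 kcal/mol (median sizes); in eight pairs out of ten the difference changes by 0.5 kcal/mol at most; 151 pairs can be ranked in the gas phase, and in the conductor-like model of toluene the ranking is unchanged in 143, reversed in none and lost, as too close, in 8; that count includes this pair. For a pair of the class that was not counted, the difference in the conductor-like model of toluene can be put equal to the one in the gas phase, a rule that is off by 0.5 kcal/mol or less eight times out of ten; of the 151 ranked pairs the ranking survives in 143; the 0.2 kcal/mol of a difference compares with 1.5 kcal/mol for a reaction energy on its own: at least double; whether the continuum model is right in itself, these counts do not say. For this pair the rule is off by 0.6 kcal/mol, a miss outside the 0.5 kcal/mol that covers eight pairs in ten; the cyanomethyl member lies lower in the gas phase, while in the conductor-like model of toluene no lower member can be named.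

How often such an estimate holds was counted on some computed cases of the class; for further cases it may hold less often.

B3LYP-D3(BJ)/def2-SVP puts the gas-phase reaction energies too low: on the same geometries ωB97M-V/def2-TZVP gives -3.3 kcal/mol for the cyanomethyl member and -1.9 kcal/mol for the formyl member.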